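Which bonds have to be made, and which have to change, in `CCc1cccc([C:7]#[N+:5][S-:2])c1.C[CH:9]=[CH2:1]>>CCc1cccc([C:7]2=[N:5][S:2][CH2:1][C@@H:9]2C)c1`, label by label?

As drawn, from left to right, this step is a 1,3-dipolar cycloaddition of a nitrile sulfide to an alkene.

Two bonds have to be made: C7-C9 and S2-C1. The other two changes are changes of bond order: C7-N5 drops from a triple bond to a double bond, and C9-C1 drops to a single bond.

Now take the two molecules in turn. The nitrile sulfide is a benzene ring with two substituents in a meta relation: an ethyl group and the chain of C7, N5 and S2. C7 is bonded to the ring and, by the triple bond, to N5. N5 carries a formal positive charge and is bonded to S2. S2 is the end of the chain and carries a formal negative charge. The ethyl group and the benzene ring keep all their bonds.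

The second molecule is propene, and C9 and C1 are its two double-bonded carbons. C9 bears the methyl group and one hydrogen, and C1 is the methylene end with two hydrogens.

The two ends of the chain, C7 and S2, meet these two carbons in one particular pairing: C7 is joined to C9, the carbon with the methyl group, and S2 is joined to C1, the methylene end. N5 gains no new neighbour and stays between C7 and S2.

The product holds a new five-membered ring of C7, N5, S2, C1 and C9, and it is drawn with no formal charges. C7 now bears the benzene ring, C9 and a double bond to N5. S2 is bonded to N5 and C1, and C1 is a ring methylene. C9 bears the methyl group, one hydrogen, C7 and C1, four different neighbours, and it is a stereocentre, drawn in one configuration.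

B3LYP-D3(BJ)/def2-SVP for energies, geometries and harmonic frequencies alike, ideal gases at 298.15 K and 1 atm each; in this class two molecules meet at the saddle point, and barriers count from the separated molecules.

From electronic to Gibbs free energy a barrier adds three changes: zero-point energy, thermal enthalpy, and entropy times minus the temperature.

In electronic energy 6.4 kcal/mol, in free energy 19.8 kcal/mol: this reaction's correction comes to +13.4 kcal/mol.

By itself the entropy term is +12.9 kcal/mol: two molecules that moved freely are one unit at the saddle point, and that motion is now vibration.

Over 491 counted reactions of the class: a median of +13.3 kcal/mol, +12.2 kcal/mol to +14.8 kcal/mol for four in five; here it lies inside that range.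

A margin of 1.5 kcal/mol around the electronic barrier plus 13.3 kcal/mol took in at least four in five of these reactions: keep it for a further reaction.

For this reaction the sum is 19.7 kcal/mol, the computed barrier 19.8 kcal/mol: a gap of 0.1 kcal/mol, inside the margin.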